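`ClC(Cl)(Cl)[C:1]([O:3][C@@H:6](Cc1ccccc1)[CH:2]=[CH2:9])=[NH:8]`

A trichloromethyl group sits on C1 and a benzyl group sits on C6 in the step `ClC(Cl)(Cl)[C:1]([O:3][C@@H:6](Cc1ccccc1)[CH:2]=[CH2:9])=[NH:8]>>ClC(Cl)(Cl)[C:1](=[O:3])[NH:8][CH2:9]/[CH:2]=[CH:6]\Cc1ccccc1`.

As drawn, from left to right, this step is a [3,3]-sigmatropic rearrangement of an allylic imidate to an amide (the Overman type).

What is the molecule on the left? It is the allylic imidate. Its C1 is double-bonded to N8, an imine nitrogen that carries one hydrogen, and single-bonded to O3. The oxygen O3 is joined to C6, a stereocentre that also holds one hydrogen and the vinyl carbon C2. The methylene end of that vinyl group is C9.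

What is the molecule on the right? It is the amide, with C1 as its carbonyl carbon. The nitrogen keeps one hydrogen here too. An open carbon chain hangs on that nitrogen and holds one carbon-carbon double bond, and the drawing places C9 and the benzyl group cis across it. The stereocentre of the left side has no counterpart here: C6 is an alkene carbon with one hydrogen.

Which bonds are new on the product side, and which are gone? N8-C9 is the new bond, and it joins the nitrogen to the methylene end. O3-C6 is gone, and the benzyl-bearing carbon has parted from the oxygen.

What happens to the bonds between those two sites? In the amide unit, C1-O3 rises to a double bond and N8-C1 drops to a single bond. In the carbon chain, C6-C2 rises to a double bond and C2-C9 drops to a single bond.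

Reaction energies are differences between the reactant and the product, each at its lowest located minimum; electronic energies in the gas phase are used throughout; both levels are run on one set of geometries, from B3LYP-D3(BJ)/def2-SVP.

The reaction energy of this step is -20.9 kcal/mol at B3LYP-D3(BJ)/def2-SVP, -18.6 kcal/mol at B3LYP-D3(BJ)/def2-TZVP; that is a shift of +2.3 kcal/mol.

For this class (279 counted steps), the median shift is +1.6 kcal/mol and eight of ten fall between +0.6 kcal/mol and +2.5 kcal/mol; among those counted, this step lies inside that span.

With a further step of this class in hand, add 1.6 kcal/mol to the value at B3LYP-D3(BJ)/def2-SVP, and the result estimates that step's reaction energy at B3LYP-D3(BJ)/def2-TZVP, allowing 1.0 kcal/mol (how far that span reaches from its median); it is the shift's spread that the margin measures: how near either level comes to the true value is another matter.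

This step by the rule: -20.9 kcal/mol plus 1.6 kcal/mol comes to -19.3 kcal/mol; the calculation at B3LYP-D3(BJ)/def2-TZVP has -18.6 kcal/mol; the difference, 0.7 kcal/mol, is inside the margin.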